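`[H]/N=[CH:9]/[O:3]N/[N:6]=[N:7]\C`

C9-N6 has to be made and C9-O3 has to be broken in `[H]/N=[CH:9]/[O:3]N/[N:6]=[N:7]\C>>[H]/N=[CH:9]/[N+:6](N[O-:3])=[N:7]/C`. The steps classed with this one are steps that start from one molecule, taken from two public data sets and computed anew; they share one pattern of bonds with it: a carbon-nitrogen bond forms and a carbon-oxygen bond breaks. The class takes in which changing bonds share an atom and leaves out all else in a structure; in size the members go up to 10 non-hydrogen atoms. The reactant is one open chain of seven non-hydrogen atoms, with no ring as drawn. At one end stands a nitrogen that bears a hydrogen and carries a double bond to C9. C9 bears one hydrogen of its own and has a single bond to O3. O3 is joined to a second nitrogen, which bears one hydrogen, and this nitrogen is joined in turn to N6. N6 carries a double bond to N7, and N7 bears a methyl group at the far end of the chain. O3 and N6 are the two neighbours of that second nitrogen, and both changing bonds stand on C9. In the step, C9-O3 breaks and C9-N6 forms. What is new in the product is the bond C9-N6, which gives a branch in the chain at N6. N6 now bears C9, the second nitrogen and N7, and it is drawn with a formal positive charge. O3 now has the second nitrogen as its one bonded partner, and it is drawn with a formal negative charge. Both barriers count from the minimum at the reactant end of the path, at B3LYP-D3(BJ)/def2-SVP in the gas phase, with geometries and harmonic frequencies of that level; in this class one molecule passes through the saddle point. The zero-point energy is the vibrational energy left at absolute zero; the saddle point's share less the starting point's is added to the electronic barrier. A correction of -1.6 kcal/mol leads from this step's barrier of 48.4 kcal/mol in electronic energy to 46.8 kcal/mol with zero-point energy. The class is counted over 111 steps: their median correction is -1.9 kcal/mol, and four in five of them fall between -2.2 kcal/mol and -1.4 kcal/mol; the step told here lies inside that range. With 1.9 kcal/mol taken off, the electronic barrier met the barrier with zero-point energy within 0.5 kcal/mol in at least four of five counted steps; the same serves for a further step of the class. Tried on this step: 48.4 kcal/mol with 1.9 kcal/mol taken off comes to 46.5 kcal/mol; the calculation gives 46.8 kcal/mol: 0.3 kcal/mol off, inside the margin.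

How often such an estimate holds was counted on some computed cases of the class; for further cases it may hold less often.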